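In `Fc1c(F)c(F)c(C[C:2]#[CH:5])c(F)c1F.C1CO[BH:8]O1>>Fc1c(F)c(F)c(C[C:2](=[CH2:5])[B:8]2OCCO2)c(F)c1F`, two bonds have to be made and one broken: C2-B8 forms, C5-H8 forms, and B8-H8 breaks. As drawn, from left to right, this step is a hydroboration of an alkyne by a free monomeric borane, boron and hydrogen adding to one side over four centres. In the drawing, B8 belongs to a five-membered ring with two oxygen atoms and carries H8 as its third substituent. C5 is the terminal carbon of the alkyne, and C2 is the inner one, joined to a methylene group that leads to a ring bearing five fluorine atoms. The product has boron on C2 and the former H8 on C5, which is now a methylene end. The link C2-C5 is drawn triple on the left and double on the right. The four centres of the step are C2, C5, B8 and H8. The saddle point and the minima on both sides were optimised at B3LYP-D3(BJ)/def2-SVP in the gas phase, and every other level below is a single point on those geometries. How high does the saddle point stand above the separated molecules? How much energy lies between the two sides? And how far do these numbers differ from one level to another? Energies are given in electronic energy at B3LYP-D3(BJ)/def2-SVP in the gas phase and a barrier is counted from the separated molecules, unless something else is named. The optimised saddle point carries a barrier of 27.9 kcal/mol in electronic energy above the separated molecules at B3LYP-D3(BJ)/def2-SVP in the gas phase. The whole step comes with a reaction energy of -55.1 kcal/mol in electronic energy between the separate, relaxed molecules of the two sides at B3LYP-D3(BJ)/def2-SVP in the gas phase. The first single point yields a barrier of 40.4 kcal/mol in electronic energy above the separated molecules at B3LYP/6-31G(d)//B3LYP-D3(BJ)/def2-SVP in the gas phase. For the whole step the calculation has a reaction energy of -48.9 kcal/mol in electronic energy between the separate, relaxed molecules of the two sides at B3LYP/6-31G(d)//B3LYP-D3(BJ)/def2-SVP in the gas phase. With B3LYP-D3(BJ)/def2-SVP as the reference, B3LYP/6-31G(d)//B3LYP-D3(BJ)/def2-SVP gives a barrier, counted from the separated molecules, that is 12.5 kcal/mol higher, in electronic energy in the gas phase. The next level keeps that basis set and adds the dispersion term. Here the saddle point has a barrier of 30.7 kcal/mol in electronic energy above the separated molecules at B3LYP-D3(BJ)/6-31G(d)//B3LYP-D3(BJ)/def2-SVP in the gas phase. The whole step carries a reaction energy of -55.2 kcal/mol in electronic energy between the separate, relaxed molecules of the two sides at B3LYP-D3(BJ)/6-31G(d)//B3LYP-D3(BJ)/def2-SVP in the gas phase. With B3LYP-D3(BJ)/def2-SVP as the reference, B3LYP-D3(BJ)/6-31G(d)//B3LYP-D3(BJ)/def2-SVP gives a barrier, counted from the separated molecules, that is 2.8 kcal/mol higher, in electronic energy in the gas phase. A different functional comes next, on that basis set again. The saddle point now shows a barrier of 30.0 kcal/mol in electronic energy above the separated molecules at M06-2X/6-31G(d)//B3LYP-D3(BJ)/def2-SVP in the gas phase. Across the step stands a reaction energy of -53.4 kcal/mol in electronic energy between the separate, relaxed molecules of the two sides at M06-2X/6-31G(d)//B3LYP-D3(BJ)/def2-SVP in the gas phase. With B3LYP-D3(BJ)/def2-SVP as the reference, M06-2X/6-31G(d)//B3LYP-D3(BJ)/def2-SVP gives a barrier, counted from the separated molecules, that is 2.1 kcal/mol higher, in electronic energy in the gas phase. The last two levels share one functional and differ in basis set. The former assigns the saddle point a barrier of 31.9 kcal/mol in electronic energy above the separated molecules at ωB97X-D/6-311+G(d,p)//B3LYP-D3(BJ)/def2-SVP in the gas phase. It assigns the whole step a reaction energy of -52.7 kcal/mol in electronic energy between the separate, relaxed molecules of the two sides at ωB97X-D/6-311+G(d,p)//B3LYP-D3(BJ)/def2-SVP in the gas phase. With B3LYP-D3(BJ)/def2-SVP as the reference, ωB97X-D/6-311+G(d,p)//B3LYP-D3(BJ)/def2-SVP gives a barrier, counted from the separated molecules, that is 4.0 kcal/mol higher, in electronic energy in the gas phase. The latter assigns the saddle point a barrier of 33.2 kcal/mol in electronic energy above the separated molecules at ωB97X-D/def2-TZVP//B3LYP-D3(BJ)/def2-SVP in the gas phase. The whole step then carries a reaction energy of -51.3 kcal/mol in electronic energy between the separate, relaxed molecules of the two sides at ωB97X-D/def2-TZVP//B3LYP-D3(BJ)/def2-SVP in the gas phase. With B3LYP-D3(BJ)/def2-SVP as the reference, ωB97X-D/def2-TZVP//B3LYP-D3(BJ)/def2-SVP gives a barrier, counted from the separated molecules, that is 5.3 kcal/mol higher, in electronic energy in the gas phase.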